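`C[CH2:3][OH:9].C[C@H](c1ccncc1)[CH:4]=[O:6]>>C[CH:3]=[O:9].C[C@H](c1ccncc1)[CH2:4][OH:6]`

`C[CH2:3][OH:9].COC(=O)C[C@H](C)[CH:4]=[O:6]>>C[CH:3]=[O:9].COC(=O)C[C@H](C)[CH2:4][OH:6]`

Each of the two reactions drawn here, read from left to right, is an uncatalysed transfer of two hydrogens from an alcohol to a carbonyl group.

What stays the same in both reactions is the alcohol, ethanol, and the aldehyde function that it meets, with carbon C4 double-bonded to oxygen O6. In the 4-pyridyl member and the (methoxycarbonyl)methyl member alike, ethanol carries H3 on its carbon C3 and H9 on its hydroxyl oxygen O9. Two bonds form, H3-C4 and H9-O6, and two break, H3-C3 and O9-H9. C3-O9 rises to a double bond, and C4-O6 drops to a single bond. In each aldehyde, C4 is joined to a carbon that also bears a methyl group and a hydrogen. The fourth substituent on that carbon is the one group that differs. In the 4-pyridyl member it is a pyridine ring, attached through the ring carbon opposite its nitrogen. In the (methoxycarbonyl)methyl member it is a methylene carrying a methyl ester. Either group therefore sits next to C4, an atom that gains a bond, and holds no reacting atom itself. Each reaction gives acetaldehyde, with C3 and O9 as its carbonyl group, and a primary alcohol, in which C4 carries the former H3 and O6 carries the former H9.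

One set of geometries, from B3LYP-D3(BJ)/def2-SVP, serves both kinds of energy, and the harmonic frequencies come from there too; no lower barrier is named where the two lie within 1.0 kcal/mol; the level B3LYP-D3(BJ)/def2-SVP and the gas phase hold for every barrier here; either member's barrier starts from the separated molecules; 298.15 K and 1 atm, ideal gas, are the conditions of the free energies; two freely moving molecules have become one body at the saddle point, which trades translation and rotation for vibration, and the free energy counts this trade where the electronic energy does not.

The 4-pyridyl member's barrier stands at 18.9 kcal/mol and the (methoxycarbonyl)methyl member's at 19.9 kcal/mol in electronic energy: the two lie 1.0 kcal/mol apart, too close to call.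

In free energy the calculation gives 28.3 kcal/mol for the 4-pyridyl member and 29.9 kcal/mol for the (methoxycarbonyl)methyl member, a gap of 1.6 kcal/mol with the 4-pyridyl member as the lower.

The 4-pyridyl member's barrier moves by +9.4 kcal/mol from electronic energy to free energy, the (methoxycarbonyl)methyl member's by +10.0 kcal/mol; the gap between the two, counted as the (methoxycarbonyl)methyl member's barrier less the 4-pyridyl member's, changes from +1.0 kcal/mol to +1.6 kcal/mol, by 0.6 kcal/mol.

Over 250 counted pairs, made of 226 reactions of this class, barriers move by 9.8 kcal/mol in the median, gaps by 0.5 kcal/mol, each taken without its sign; in eight of ten pairs the gap moves by 0.9 kcal/mol at most; the order that is called in electronic energy, in 136 pairs, stands in free energy in 110, is turned round in none and is too close to call in 26; the count holds this pair too.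

Where a further pair of the class comes in, the gap in free energy is estimated as the gap in electronic energy, plus or minus 0.9 kcal/mol in eight cases of ten; the barriers themselves move at least twice as far: 9.8 kcal/mol in the median against 0.5 kcal/mol; the 0.9 kcal/mol comes from the spread of the gaps' moves and holds nothing of the error of the harmonic treatment.

The gap of this pair moves by 0.6 kcal/mol, which lies within the 0.9 kcal/mol of eight in ten; and an order that cannot be called in electronic energy is called in free energy: the lower barrier is the 4-pyridyl member's.

How often such an estimate holds was counted on some computed cases of the class; for further cases it may hold less often.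

With the geometries unchanged, a better level, ωB97M-V/def2-TZVP, gives electronic barriers of 26.8 kcal/mol for the 4-pyridyl member and 29.0 kcal/mol for the (methoxycarbonyl)methyl member. By those values the 4-pyridyl member has the lower barrier.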